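`c1(C[NH:2][CH2:4]CN2CCN(C)CC2)cn(nc1-c1ccccc1C)-c1cc(Cl)ccc1.O=C1[N:6]([O:9])C(c2c1cccc2)=O`

A: In the drawing, C4 is a methylene carbon bonded to the secondary amine nitrogen N2 and to a further methylene group, while O9 sits on the imide nitrogen N6, and two carbonyl groups flank N6: `c1(C[NH:2][CH2:4]CN2CCN(C)CC2)cn(nc1-c1ccccc1C)-c1cc(Cl)ccc1.O=C1[N:6]([O:9])C(c2c1cccc2)=O>>c1(C)c(-c2c(cn(n2)-c2cc(ccc2)Cl)C[NH:2][CH:4]CN2CCN(C)CC2)cccc1.c1ccc2c(C([N:6](C2=O)[OH:9])=O)c1`.

B: Which bonds change as drawn?

A: C4-H4 breaks and H4-O9 forms. In the products C4 carries one hydrogen and O9 carries the former H4. The reaction is a hydrogen atom transfer to the phthalimide N-oxyl radical.

B: What would one expect from the structures alone?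

A: The forecaster expected the two carbonyl groups to make O9 strongly electrophilic. The lone pair on N2 would stabilise the developing radical at C4. The forecaster reasoned that the polar match would be good.

B: And the shape of the transition state?

A: The forecaster pictured a nearly symmetric transition state shifted slightly toward the product side. It reasoned that oxygen-hydrogen bonds were intrinsically shorter than carbon-hydrogen bonds.

B: What would bear on the free barrier?

A: The forecaster assumed that the partners would be bound by contacts that would be partly given up at the ordered transition state. It reasoned that lost zero-point energy in the stretching carbon-hydrogen mode would lower the free barrier slightly, while stiffening of soft modes would raise it.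

B: Now the calculation. What does the reactant show for the bond that breaks?

A: The reactant has C4-H4 of length 1.10 Å at the path's reactant end.

B: And the saddle point?

A: The optimised transition state shows lengths of 1.36 Å for H4-O9 and 1.24 Å for C4-H4 at the saddle point. The forecast of 1.22 Å for H4-O9 came out 0.14 Å too short. On the breaking bond, the forecast of 1.30 Å for C4-H4 came out 0.06 Å too long.

B: What does the new bond measure in the products?

A: The product has H4-O9 at 1.02 Å at the end of the path.

B: And the bonds next to the reacting atoms?

A: Beside C4 the calculation shows N2-C4 of length 1.46 Å at the path's reactant end, N2-C4 measuring 1.40 Å at the saddle and N2-C4 measuring 1.38 Å at the end of the path. The oxyl side shows N6-O9 of length 1.25 Å at the reactant end, N6-O9 measuring 1.32 Å at the saddle point and N6-O9 measuring 1.36 Å at the path's product end.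

B: What is the barrier?

A: For the energies, the zero is the complex of both partners, in gas-phase free energy (298 K and 1 atm, low modes treated after Grimme). OrbMol v2 (a neural network potential) produced both energies and geometries. The potential imitates ωB97M-V with def2-TZVPD. Electronic energies were corrected by a small network taught on like steps at the potential's target DFT level. The computed step has a barrier that comes to 11.5 kcal/mol. The blind forecast of 10.0 kcal/mol for the barrier lay 1.5 kcal/mol too low. A single conformer and arrangement of the partners was followed, and a lower one may exist.

B: And where does the step finish?

A: The products come with a reaction energy of -5.4 kcal/mol between the two end minima, the products staying together as one complex. The drawing leaves out a hydrogen bond from the former H4 to a nitrogen (two bonds from C4), present at the end. Thermal terms come from the potential without the correction.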